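One bond has to be made and one has to be broken in the step `COc1cccc([C:8]([CH2:3][CH2:2][CH:9]=[CH2:1])=[CH2:5])c1>>COc1cccc([C:8](=[CH2:3])[CH2:5][CH2:1][CH:9]=[CH2:2])c1`: C1-C5 forms and C2-C3 breaks. Read from the drawing, the new bond joins two methylene ends: C5 on C8, the carbon that carries the ring with its methoxy group, and C1 at the tip of the chain. The bond that is lost lies in the middle of that chain. C9-C2 rises to a double bond, C3-C8 rises to a double bond, C1-C9 drops to a single bond and C8-C5 drops to a single bond. The step drawn here, read from left to right, is a Cope rearrangement. The molecules on the two sides of this step are the same, though atoms have changed places: the step is degenerate.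

The saddle point and the minima on both sides were optimised at B3LYP-D3(BJ)/def2-SVP. At that saddle point the reacting atoms form a ring of six atoms, in a boat shape. Every other level named below is a single point on those structures. Three questions are open. How high does the saddle point stand above the reactant at each level? How far apart do the values for these levels lie? What does the dispersion term contribute?

What follows is electronic energy at B3LYP-D3(BJ)/def2-SVP in the gas phase, with each barrier counted from the reactant at its lowest located minimum, wherever nothing else is named. The starting value from the calculation is a barrier that comes to 37.8 kcal/mol in electronic energy above the reactant at its lowest located minimum at B3LYP-D3(BJ)/def2-SVP in the gas phase. The first single point leaves out the dispersion term and yields a barrier that comes to 41.3 kcal/mol in electronic energy above the reactant at its lowest located minimum at B3LYP/def2-SVP//B3LYP-D3(BJ)/def2-SVP in the gas phase. With the dispersion term back in place, a change of basis set brings a barrier that comes to 37.5 kcal/mol in electronic energy above the reactant at its lowest located minimum at B3LYP-D3(BJ)/6-31G(d)//B3LYP-D3(BJ)/def2-SVP in the gas phase. Another basis set brings a barrier that comes to 37.3 kcal/mol in electronic energy above the reactant at its lowest located minimum at B3LYP-D3(BJ)/def2-TZVP//B3LYP-D3(BJ)/def2-SVP in the gas phase. Two levels built on other functionals remain. One of them supplies a barrier that comes to 39.2 kcal/mol in electronic energy above the reactant at its lowest located minimum at PBE0-D3(BJ)/def2-TZVP//B3LYP-D3(BJ)/def2-SVP in the gas phase. The other supplies a barrier that comes to 44.4 kcal/mol in electronic energy above the reactant at its lowest located minimum at ωB97X-D/6-311+G(d,p)//B3LYP-D3(BJ)/def2-SVP in the gas phase.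

Now the reaction energies. What separates the two sides of the step at each level? The calculation assigns the step a 0.0 kcal/mol reaction energy in electronic energy between the reactant and the product, each at its lowest located minimum at B3LYP-D3(BJ)/def2-SVP in the gas phase and a 0.0 kcal/mol reaction energy in electronic energy between the reactant and the product, each at its lowest located minimum at B3LYP/def2-SVP//B3LYP-D3(BJ)/def2-SVP in the gas phase. With the basis set changed, the step carries a 0.0 kcal/mol reaction energy in electronic energy between the reactant and the product, each at its lowest located minimum at B3LYP-D3(BJ)/6-31G(d)//B3LYP-D3(BJ)/def2-SVP in the gas phase and a 0.0 kcal/mol reaction energy in electronic energy between the reactant and the product, each at its lowest located minimum at B3LYP-D3(BJ)/def2-TZVP//B3LYP-D3(BJ)/def2-SVP in the gas phase. The remaining two levels supply a 0.0 kcal/mol reaction energy in electronic energy between the reactant and the product, each at its lowest located minimum at PBE0-D3(BJ)/def2-TZVP//B3LYP-D3(BJ)/def2-SVP in the gas phase and a 0.0 kcal/mol reaction energy in electronic energy between the reactant and the product, each at its lowest located minimum at ωB97X-D/6-311+G(d,p)//B3LYP-D3(BJ)/def2-SVP in the gas phase.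

How far does each barrier lie from the value at the level of the optimised structures? As for the dispersion term, at B3LYP-D3(BJ)/def2-SVP, in electronic energy, the D3(BJ) dispersion term lowers the barrier, counted from the reactant at its lowest located minimum, by 3.5 kcal/mol. On the basis-set side, in electronic energy in the gas phase, the change from B3LYP-D3(BJ)/def2-SVP to B3LYP-D3(BJ)/6-31G(d)//B3LYP-D3(BJ)/def2-SVP moves the barrier, counted from the reactant at its lowest located minimum, by 0.3 kcal/mol: the two values count as about the same. For the other basis set, in electronic energy in the gas phase, the change from B3LYP-D3(BJ)/def2-SVP to B3LYP-D3(BJ)/def2-TZVP//B3LYP-D3(BJ)/def2-SVP moves the barrier, counted from the reactant at its lowest located minimum, by 0.5 kcal/mol: the two values count as about the same. Turning to the other functionals, in electronic energy in the gas phase, the change from B3LYP-D3(BJ)/def2-SVP to PBE0-D3(BJ)/def2-TZVP//B3LYP-D3(BJ)/def2-SVP raises the barrier, counted from the reactant at its lowest located minimum, by 1.4 kcal/mol. Finally, in electronic energy in the gas phase, the change from B3LYP-D3(BJ)/def2-SVP to ωB97X-D/6-311+G(d,p)//B3LYP-D3(BJ)/def2-SVP raises the barrier, counted from the reactant at its lowest located minimum, by 6.6 kcal/mol.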